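What did the forecaster have in hand? Only the drawn structures, the list of bonds that change, and the question. The reactant is `C1[C@@H:7]2[O:4][CH2:3][C@H:8]1[CH2:1]2`, and the product side holds `C1[CH2:7][CH:1]=[CH:8]1` beside `[O:4]=[CH2:3]`. No length, charge or energy of the saddle point was shown to it.

What can anyone read off these drawings? C7-H1 forms, while C1-H1, C8-C3 and C7-O4 break. C1-C8 rises to a double bond, and O4-C3 rises to a double bond. H1, C1, C8, C3, O4 and C7 are the reacting atoms, and C1 stays bonded to C7 on both sides of the equation.

How did the forecaster reason toward a barrier? The forecaster thought that the caged reactant stores energy and that breaking two ring bonds should set part of it loose. It reasoned that this should pull the barrier down. Against that, the forecaster argued that H1 would have to shift between two carbons bonded directly to each other, a cramped transfer. It expected the four-membered ring of the product to keep part of the stored energy. The forecaster judged that the growing carbonyl group would help as an electronic sink. From this balance it guessed its value for the barrier.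

How did it picture the transition state? The forecaster expected a central one, with H1 shared about evenly between its two carbons. It thought that C7-O4 would be markedly stretched but not severed. From these two ideas the forecaster inferred its lengths for C1-H1 and C7-O4.

The saddle point and the energies at ωB97X-D3/def2-TZVP are those of the data set of Grambow, Pattanaik and Green: electronic energies in the gas phase, each side as the set optimised it, the molecules of a side together as one complex. The set checked that the motion of the imaginary mode fits the bonds that change and reports no path followed down from the saddle point. Bond orders (Wiberg, IAO basis) and IAO charges are ours, at B3LYP-D3(BJ)/def2-SVP on the set's geometries, as is any energy named at that level.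

Where does H1 sit at the saddle point? The reactant has a C1-H1 distance of 1.09 Å in the reactant, and the optimised saddle point has a C1-H1 distance of 1.38 Å at the transition state. On this length, the forecast of 1.35 Å for C1-H1 is 0.03 Å shorter than the calculated value and counts as a hit. Toward the other carbon the structure shows a C7-H1 distance of 1.28 Å.

How stretched is the bond from C7 to oxygen? Next to a C7-O4 distance of 1.43 Å in the reactant, the computed geometry has a C7-O4 distance of 2.32 Å at the transition state. The forecast of 1.95 Å for C7-O4 is 0.37 Å shorter than the calculated value. The third breaking bond shows a C8-C3 distance of 1.52 Å in the reactant and a C8-C3 distance of 1.78 Å at the transition state.

How far has each bond come by its bond order? For the two bonds to hydrogen, C7-H1 has made 53% of its change in bond order, and C1-H1 has made 60% of its change in bond order. For the two ring bonds, C7-O4 has made 76% of its change in bond order, and C8-C3 has made 37% of its change in bond order. On average the four forming and breaking bonds stand at 57% of their change in bond order. As to the position of the saddle point, the blind forecast that the transition state would be central holds: the transition state is central.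

What do the charges on oxygen say? O4 carries a charge of -0.42 e on O4 in the reactant and a charge of -0.59 e on O4 at the transition state.

How do the two sides stand in energy? The calculation finds a 23.2 kcal/mol reaction energy. For the way back there is a 68.9 kcal/mol reverse barrier above the products' complex.

How high is the climb? The forward direction has a 92.1 kcal/mol barrier above the reactant. Here the blind forecast of 46.0 kcal/mol for the barrier lies 46.1 kcal/mol under the calculated value.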